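`C[C:6]1=[CH:5][CH:4]=[CH:8]C1.CCC[CH:2]=[O:3]`

Start with what sits where. In the ring diene, C6 carries a methyl group and C8 carries only a hydrogen, and a methylene carbon links the two in a five-membered ring. On the aldehyde, C2 carries a propyl group and a hydrogen, and O3 is the carbonyl oxygen. Drawn out in full, the step is `C[C:6]1=[CH:5][CH:4]=[CH:8]C1.CCC[CH:2]=[O:3]>>CCC[C@H:2]1[C@H:8]2C[C@:6](C)([CH:5]=[CH:4]2)[O:3]1`.

As drawn, from left to right, this step is a hetero-Diels-Alder reaction of a diene with a heterodienophile.

Two bonds form: C8-C2 and C6-O3. C2-O3 drops to a single bond, C8-C4 drops to a single bond, C5-C6 drops to a single bond, and C4-C5 rises to a double bond. The product keeps the methyl group on C6, now bonded to O3 as well, and the propyl group on C2, now bonded to C8.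

The saddle point and the minima on both sides were optimised at B3LYP-D3(BJ)/def2-SVP in gas phase. At the saddle point the reacting atoms form a ring of six atoms, and the shape is exo, with propyl as the reference group. Every other level in this account is a single point on those same structures.

A barrier quoted in a paper always comes with a level attached. So how high is this one, and how far does the number differ when the level changes and the structures stay put?

Unless something else is named, an energy here is an electronic energy at B3LYP-D3(BJ)/def2-SVP in the gas phase and a barrier is counted from the separated molecules.

The shifts come ahead of the barriers themselves. With B3LYP-D3(BJ)/def2-SVP as the reference, M06-2X/6-31G(d)//B3LYP-D3(BJ)/def2-SVP gives a barrier, counted from the separated molecules, that is 1.1 kcal/mol higher, in electronic energy in the gas phase. A second single point on the same structures uses another basis set, and with B3LYP-D3(BJ)/def2-SVP as the reference, M06-2X/6-311+G(d,p)//B3LYP-D3(BJ)/def2-SVP gives a barrier, counted from the separated molecules, that is 2.9 kcal/mol higher, in electronic energy in the gas phase.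

Now the barriers, starting from the level of the structures. The calculation puts this step at a 16.5 kcal/mol barrier at B3LYP-D3(BJ)/def2-SVP in the gas phase, in electronic energy, above the separated molecules. The first single point comes to a 17.6 kcal/mol barrier at M06-2X/6-31G(d)//B3LYP-D3(BJ)/def2-SVP in the gas phase, in electronic energy, above the separated molecules. The second comes to a 19.4 kcal/mol barrier at M06-2X/6-311+G(d,p)//B3LYP-D3(BJ)/def2-SVP in the gas phase, in electronic energy, above the separated molecules.

What about the product side? Counting from the starting molecules to the product yields a -9.6 kcal/mol reaction energy at B3LYP-D3(BJ)/def2-SVP in the gas phase, in electronic energy, between the separate, relaxed molecules of the two sides. For the first single point the figure is a -16.6 kcal/mol reaction energy at M06-2X/6-31G(d)//B3LYP-D3(BJ)/def2-SVP in the gas phase, in electronic energy, between the separate, relaxed molecules of the two sides. For the second it is a -12.5 kcal/mol reaction energy at M06-2X/6-311+G(d,p)//B3LYP-D3(BJ)/def2-SVP in the gas phase, in electronic energy, between the separate, relaxed molecules of the two sides.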